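`FC(F)(F)O[C@H:3]1[CH2:5][C:9](c2ccccc2)=[N:7]1`

Both reactants are four-membered rings of C3, C5, C9 and N7, with a phenyl group on C9 and a double bond between C9 and N7. In `FC(F)(F)O[C@H:3]1[CH2:5][C:9](c2ccccc2)=[N:7]1` the trifluoromethoxy group is bonded to C3 through its oxygen, and in `CC(=O)OC[C@@H:3]1[CH2:5][C:9](c2ccccc2)=[N:7]1` the acetoxymethyl group is bonded to C3 through a methylene carbon. C3 also carries one hydrogen, and C5 is a ring methylene. On opening, C5-C3 breaks, N7-C3 rises to a double bond, C5-C9 rises to a double bond and C9-N7 drops to a single bond. The group that varies stands directly on C3, an atom of the breaking bond.

The forecaster reasoned that the ester oxygen of the acetoxymethyl group would stand one atom removed from C3 and could feed no lone pair into the breaking bond. It thought that group would behave like a slightly electron-poor alkyl group. The forecaster reasoned that the oxygen on C3 in the trifluoromethoxy member would offer a lone pair to the stretching C5-C3 bond and lower the energy of the transition state. It expected the same lone pair to conjugate with the new carbon-nitrogen double bond in the product. The forecaster judged that the fluorines would weaken this oxygen as a donor and trim its advantage. It expected the trifluoromethoxy member to have the lower barrier and put a figure on the gap.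

Energies are given in electronic energy at ωB97M-V/def2-TZVP//B3LYP-D3(BJ)/def2-SVP in the gas phase, unless something else is named, and a barrier is counted from the reactant at its lowest located minimum. The blind forecast that the trifluoromethoxy member would have the lower barrier holds: the barrier in electronic energy above the reactant at its lowest located minimum at ωB97M-V/def2-TZVP//B3LYP-D3(BJ)/def2-SVP in the gas phase for the acetoxymethyl member, 35.9 kcal/mol, is higher than that for the trifluoromethoxy member, 30.6 kcal/mol. Now the size of the gap. The blind forecast of 5.0 kcal/mol for the gap by which the trifluoromethoxy member would lie below the other, both barriers taken in electronic energy above the reactant at its lowest located minimum at ωB97M-V/def2-TZVP//B3LYP-D3(BJ)/def2-SVP in the gas phase, came out 0.3 kcal/mol too small, which counts as a hit. From one member to the other, the barrier in electronic energy above the reactant at its lowest located minimum at ωB97M-V/def2-TZVP//B3LYP-D3(BJ)/def2-SVP in the gas phase of the acetoxymethyl member lies 5.3 kcal/mol above that of the trifluoromethoxy member.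

The transition states come next. Charges are IAO charges and bond orders are Wiberg bond orders in the IAO basis, at B3LYP-D3(BJ)/def2-SVP. The atom that bears the varied group is C3, and its charge is the place to begin. The charge on C3 at the transition state of the acetoxymethyl member, 0.05 e, is more negative than that at the transition state of the trifluoromethoxy member, 0.21 e. C5 stands at the other end of the breaking bond. On that atom, the charge on C5 at the transition state of the trifluoromethoxy member, -0.37 e, and that at the transition state of the acetoxymethyl member, -0.35 e, are about the same. As for the position along the path, the transition state is central in both members.

Each ring ends as an open chain in which C3 is doubly bonded to N7 and C5 is a terminal methylene on C9. For this end of the step, the reaction energy in electronic energy between the separate, relaxed molecules of the two sides at ωB97M-V/def2-TZVP//B3LYP-D3(BJ)/def2-SVP in the gas phase for the trifluoromethoxy member, -1.8 kcal/mol, is lower than that for the acetoxymethyl member, 2.0 kcal/mol. The two barriers also stand at a second level, where the barrier in electronic energy above the reactant at its lowest located minimum at B3LYP-D3(BJ)/def2-SVP in the gas phase for the trifluoromethoxy member, 27.1 kcal/mol, is lower than that for the acetoxymethyl member, 33.4 kcal/mol.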